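The groups on and next to the reacting atoms can be read from the reaction as drawn, `CCC(=O)[N-:8][N+:3](C)=[CH2:2].FC[C:7]#[CH:4]>>CCC(=O)[N:8]1[N:3](C)[CH2:2][CH:4]=[C:7]1CF`. The step drawn here, read from left to right, is a 1,3-dipolar cycloaddition of an azomethine imine to an alkyne. The azomethine imine `CCC(=O)[N-:8][N+:3](C)=[CH2:2]` is a chain of three atoms, C2, N3 and N8. C2 is an unsubstituted methylene end, double-bonded to N3. N3 carries the formal positive charge and a methyl group. N8 carries the formal negative charge and a propanoyl group, whose carbonyl carbon is bonded directly to N8. The alkyne `FC[C:7]#[CH:4]` is terminal: C4 bears one hydrogen, and C7 bears a fluoromethyl group. Two bonds form, C2-C4 and N8-C7. C2-N3 drops to a single bond, and C4-C7 drops to a double bond. The product `CCC(=O)[N:8]1[N:3](C)[CH2:2][CH:4]=[C:7]1CF` is a neutral ring of five atoms, in which C2 is a ring methylene bonded to C4, C4 keeps its hydrogen as a vinyl carbon, and C7 bears the fluoromethyl group and N8. Gas phase, electronic energies, barriers from the separated molecules; the geometries come from B3LYP-D3(BJ)/def2-SVP. This step's barrier reads 5.6 kcal/mol at B3LYP-D3(BJ)/def2-SVP and 10.8 kcal/mol at ωB97M-V/def2-TZVP, a move by +5.2 kcal/mol. Computed alike, 392 steps of its class show a median move of +5.2 kcal/mol; eight of ten moves range from +4.0 kcal/mol to +6.7 kcal/mol: this step lies inside that span. On a next step computed alike the B3LYP-D3(BJ)/def2-SVP barrier and the class's median together estimate the barrier that ωB97M-V/def2-TZVP would give, allowance 1.5 kcal/mol: eight of ten or more of the counted steps lay inside. This step itself: 5.6 kcal/mol at B3LYP-D3(BJ)/def2-SVP against 10.8 kcal/mol at ωB97M-V/def2-TZVP, 5.2 kcal/mol apart; with the median added 10.8 kcal/mol, 0.0 kcal/mol apart: within the allowance. This step is not among the 392 steps counted.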